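The bonds to be made and broken carry their labels in `FC(F)(F)O/[CH:7]=[CH:2]\[CH2:9][O:6][CH:8]=[CH2:1]>>FC(F)(F)O[C@H:7]([CH2:1][CH:8]=[O:6])[CH:2]=[CH2:9]`: C1-C7 is the new bond, and O6-C9 is lost.

Which atoms hold these bonds in the reactant? Read along the chain. C1 is a methylene end, double-bonded to C8. C8 is bonded to O6, O6 to C9, and C9, a methylene group, to C2. C2 is double-bonded to C7, and C7 bears the trifluoromethoxy group through its oxygen. O6 is therefore an ether oxygen with a vinyl group on one side and a substituted allyl group on the other. Across the C2-C7 double bond, the trifluoromethoxy oxygen and C9 stand cis.

What becomes of the remaining bonds along the chain? C8-O6 rises to a double bond, so O6 ends as the oxygen of an aldehyde at C8. C9-C2 rises to a double bond, and C9 is a methylene end in the product. C1-C8 drops to a single bond, and C2-C7 drops to a single bond.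

What does the product look like? It is an open chain, like the reactant. C7 carries a hydrogen, the trifluoromethoxy group, C1 and C2. C1 links C7 to the aldehyde carbon C8, and C2 and C9 make up a terminal vinyl group. C7 is a stereocentre in the product as drawn, and the reactant has none.

What connects the two structures? This is a Claisen rearrangement of an allyl vinyl ether: no atom enters or leaves, and reactant and product are isomers. One saddle point joins them. At the saddle point, the reacting atoms C1, C8, O6, C9, C2 and C7 form a ring of six atoms in a boat shape.

How high is that saddle point?

Energies are electronic, at B3LYP-D3(BJ)/def2-SVP; the barrier is counted from the minimum at the reactant end of the path; each number in a solvent rests on single points at the gas-phase geometries and is set against the gas phase; 0.5 kcal/mol or less counts as about the same.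

For this step, the calculation finds a barrier of 34.0 kcal/mol in the gas phase.

For acetonitrile, the conductor-like model lowers the barrier by 1.5 kcal/mol; SMD lowers it by 1.5 kcal/mol.

For toluene, the conductor-like model lowers the barrier by 0.8 kcal/mol; SMD lowers it by 1.0 kcal/mol.

Acetonitrile leaves the barrier 0.7 kcal/mol below where toluene leaves it, both in the conductor-like model.

By charge is meant the IAO charge.

The labelled atoms are the chain atoms C1, C8, O6, C9, C2 and C7 as drawn, where C1-C7 forms, O6-C9 breaks, C8-O6 rises to a double bond, C9-C2 rises to a double bond, C1-C8 drops to a single bond and C2-C7 drops to a single bond.

Signs aside, the labelled atoms bear 0.30 e more charge at the transition state than at the reactant end of the path.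

In every 100 steps computed alike whose labelled atoms bear over 0.10 e more charge, signs aside, at the transition state, acetonitrile in the conductor-like model lowers the barrier in 64, raises it in 16 and leaves it about the same in 20: this step belongs to the 64 with the lower barrier; in SMD acetonitrile lowers this step's barrier.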